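The forecaster came to this step the way a chemist comes to a scheme on a whiteboard: it could see the structures, the bonds that change and what was being asked, and it could see no computed number at all. The drawing is `C[Si](C)(C)C[c:7]1[n:9][n:2][n:1](C)[n:8]1>>C[Si](C)(C)C[C:7]#[N+:8][N-:1]C.[N:2]#[N:9]`. On the left stands a five-membered ring of one carbon and four nitrogens, running C7, N9, N2, N1, N8 and back to C7. A methyl group sits on N1 and a trimethylsilylmethyl group sits on C7. Two bonds break as drawn, C7-N9 and N1-N2. That frees N2 and N9 as the small molecule `N#N`. The atoms C7, N8 and N1 stay joined in the open chain `C[N-:1][N+:8]#[C:7]C[Si](C)(C)C`. That chain is drawn with a triple bond between C7 and N8, a positive charge on N8 and a negative charge on N1. As drawn, from left to right, this step is a loss of dinitrogen from a 2,5-disubstituted tetrazole to a nitrile imine.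

Anyone reading that drawing wants three things: how high the climb is, how long the two breaking bonds are at the top, and what the top looks like. The forecaster reasoned that making dinitrogen would be what pays for the step. It reasoned that the price would be a stable ring destroyed and a high-energy charged fragment made. The methyl group should do little for the nitrogen that takes the negative charge. The forecaster mistakenly thought the trimethylsilylmethyl group could give mild inductive electron release at most, since it would have no way to conjugate with the forming nitrile carbon; in fact its C-Si bond can donate into the π system at that carbon by hyperconjugation. The forecaster concluded that the barrier would sit close to that of a plain alkyl-substituted tetrazole. The forecaster expected the two ring bonds to break unevenly. The forecaster judged that C7-N9 would stretch the most, because the carbon end would gain triple-bond character. The forecaster thought N1-N2 would stretch less and stay substantially intact. The forecaster concluded that the transition state would be central, with both bonds partly broken and neither fully.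

Now the calculation, item by item, going from geometry through bonding to energy. The saddle point on the way to the products has a single imaginary frequency of 435i cm-1. The path runs in one stage.

Take the carbon-nitrogen bond of the ring. The reactant has C7-N9 measuring 1.36 Å at the reactant end of the path. The optimised saddle point has C7-N9 measuring 1.83 Å at the transition state. The forecast of 2.02 Å for C7-N9 is 0.19 Å longer than the calculated value.

Now the nitrogen-nitrogen bond across the ring. Here the reactant has N1-N2 measuring 1.32 Å at the reactant end of the path, and the saddle point has N1-N2 measuring 2.08 Å at the transition state. As for the length of that bond, the forecast of 1.75 Å for N1-N2 is 0.33 Å shorter than the calculated value.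

Lengths give one view of the top of the climb, and bonding gives another. Charges are IAO charges and bond orders are Wiberg bond orders in the IAO basis, at B3LYP-D3(BJ)/def2-SVP. The two ring bonds that break stand at C7-N9 with a bond order of 0.52 at the transition state, beside N1-N2 with a bond order of 0.38. Within the two departing fragments the calculation has C7-N8 with a bond order of 1.90 and N2-N9 with a bond order of 2.47. The motion across the saddle point can be read as well. Of the stretching of the two breaking bonds in the imaginary mode, C7-N9 makes up 78%. The two breaking bonds also carry a synchronicity of 0.93 at the transition state. How far have they come? C7-N9 has covered 62% of the way to its product bond order at the transition state, and N1-N2 has covered 71% of the way to its product bond order. On average the two breaking bonds stand at 67% of their change in bond order. The blind forecast that the transition state would be central does not hold: the saddle point is late.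

Charges come next, one atom at a time, each from the reactant to the saddle point. The calculation sets 0.14 e on N1 at the reactant end of the path against -0.18 e on N1 at the transition state. In the departing pair it has -0.24 e on N9 at the reactant end of the path against -0.09 e on N9 at the transition state. The partner atom shows -0.11 e on N2 at the reactant end of the path against -0.07 e on N2 at the transition state. The ring carbon shows 0.19 e on C7 at the reactant end of the path against 0.12 e on C7 at the transition state.

That leaves the cost of the step, and the ground rules for the energies need stating here. Barriers are counted from the reactant at its lowest located minimum; unless something else is named they are given in electronic energy with zero-point energy, in the gas phase, at ωB97M-V/def2-TZVP//B3LYP-D3(BJ)/def2-SVP. For the overall change the calculation finds a reaction energy of 22.1 kcal/mol in electronic energy with zero-point energy between the separate, relaxed molecules of the two sides at ωB97M-V/def2-TZVP//B3LYP-D3(BJ)/def2-SVP in the gas phase. The next question is what happens to the climb once the molecule has surroundings. Going from the gas phase to the SMD (solvation model based on density) continuum model of toluene at B3LYP-D3(BJ)/def2-SVP, in electronic energy, raises the barrier, counted from the reactant at its lowest located minimum, by 1.6 kcal/mol. Going from the gas phase to the SMD (solvation model based on density) continuum model of acetonitrile at B3LYP-D3(BJ)/def2-SVP, in electronic energy, raises the barrier, counted from the reactant at its lowest located minimum, by 3.1 kcal/mol. The last question is how high the climb stands with each method. With the saddle point and the minima on both sides kept as optimised at B3LYP-D3(BJ)/def2-SVP, the barrier in electronic energy with zero-point energy above the reactant at its lowest located minimum in the gas phase comes to 39.7 kcal/mol at B3LYP-D3(BJ)/def2-SVP, 38.9 kcal/mol at B3LYP/6-31G(d), 48.5 kcal/mol at PBE0-D3(BJ)/def2-SVP, 46.7 kcal/mol at ωB97X-D/6-311+G(d,p) and 46.5 kcal/mol at ωB97M-V/def2-TZVP. The blind forecast of 42.0 kcal/mol for the barrier in electronic energy with zero-point energy above the reactant at its lowest located minimum at ωB97M-V/def2-TZVP//B3LYP-D3(BJ)/def2-SVP in the gas phase lies 4.5 kcal/mol under the calculated value.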